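`[CH:4]#[N+:6][O-:5].CC[CH:1]=[S:7]>>CC[C@@H:1]1[O:5][N:6]=[CH:4][S:7]1`

`Br[C:4]#[N+:6][O-:5].CC[CH:1]=[S:7]>>CC[C@H:1]1[O:5][N:6]=[C:4](Br)[S:7]1`

Read from left to right, both reactions drawn here are of one class: each is a 1,3-dipolar cycloaddition of a nitrile oxide to a thiocarbonyl group.

The hydrogen member and the bromo member share one thiocarbonyl partner, a thioaldehyde in which C1 bears an ethyl group and a hydrogen and is double-bonded to S7. They also share the nitrile oxide core, in which C4 is triple-bonded to a positively charged N6 and N6 is singly bonded to a negatively charged O5. In each reaction two bonds form, C4-S7 and O5-C1. S7-C1 drops to a single bond and C4-N6 to a double bond; no bond is drawn as breaking. The one group changed stands on C4: a hydrogen atom in the hydrogen member, a bromine atom in the bromo member. C4 is itself a reacting atom, gaining the bond to S7. Each product is a five-membered ring running C1, O5, N6, C4, S7, with a double bond between N6 and C4, the ethyl group on C1 and the changed group still on C4.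

Gaps of 1.0 kcal/mol or less are left uncalled; every barrier below is an electronic energy in the gas phase; no structure is optimised anew for either level: the geometries are those of B3LYP-D3(BJ)/def2-SVP; a barrier means, for both members, the height above the separated molecules.

For the hydrogen member the barrier at M06-2X/def2-TZVP is 6.6 kcal/mol, for the bromo member it is 4.4 kcal/mol: the bromo member has the lower barrier, by 2.2 kcal/mol.

At ωB97M-V/def2-TZVP the calculation gives 4.9 kcal/mol for the hydrogen member and 2.1 kcal/mol for the bromo member: the bromo member has the lower barrier, by 2.8 kcal/mol.

The barriers move by -1.7 kcal/mol for the hydrogen member and by -2.3 kcal/mol for the bromo member between M06-2X/def2-TZVP and ωB97M-V/def2-TZVP; the gap, the bromo member's barrier less the hydrogen member's, goes from -2.2 kcal/mol to -2.8 kcal/mol: a move of 0.6 kcal/mol.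

With 50 pairs of 46 reactions of this class counted, the median size of a barrier's move is 2.2 kcal/mol, that of a gap's move 0.3 kcal/mol; 0.7 kcal/mol or less is the move of eight gaps in ten; 31 of the pairs have a gap that is called at M06-2X/def2-TZVP: at ωB97M-V/def2-TZVP the order is kept in 31 of these, turned round in none and too close to call in none; this pair is among those counted.

If a further pair of this class is in question, the estimate of the gap at ωB97M-V/def2-TZVP is the gap at M06-2X/def2-TZVP, to within 0.7 kcal/mol in eight cases of ten; a barrier by itself moves by 2.2 kcal/mol in the median, at least twice as far as a gap (0.3 kcal/mol); how true either level is lies outside these numbers.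

Worked on this pair: a move of 0.6 kcal/mol, within the allowance of 0.7 kcal/mol; the pair's order holds: the bromo member has the lower barrier at M06-2X/def2-TZVP and at ωB97M-V/def2-TZVP.

How often such an estimate holds was counted on some computed cases of the class; for further cases it may hold less often.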